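Two bonds have to change in `COc1cccc(/[N:9]=[CH:7]/[N:1](C)[C:6](C)=O)c1>>COc1cccc([N:9](/[CH:7]=[N:1]/C)[C:6](C)=O)c1`: C6-N9 forms and C6-N1 breaks. As drawn, from left to right, this step is a 1,3-shift of an acyl group between the two nitrogens of an amidine.

In the reactant, N9 carries a benzene ring with a methoxy group meta to that nitrogen. N9 is joined to C7 by a double bond, and C7 bears a single hydrogen. At the other end of the amidine stands N1, singly bonded to C7 and carrying a methyl group and an acetyl group, whose carbonyl carbon is C6. C6 holds a carbonyl oxygen and a methyl group of its own, and its bond to N1 makes N1 an amide nitrogen. In the step, C6 passes from N1 to N9. N1-C7 rises to a double bond and C7-N9 drops to a single bond. The product has N9 as its amide nitrogen, with three neighbours: the ring carbon of the methoxy-bearing aromatic ring, C7 and C6. N1 in the product has two neighbours, C7 and the methyl group, and its link to C7 is the one carbon-nitrogen double bond of the amidine.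

Every barrier here is an electronic energy at B3LYP-D3(BJ)/def2-SVP; every structure stays as optimised in the gas phase; a solvent model changes the energy alone; a barrier is counted from the reactant at its lowest located minimum. This step's barrier is 39.1 kcal/mol in the gas phase and 38.6 kcal/mol in a conductor-like polarizable continuum model of toluene, a shift of -0.5 kcal/mol with the change of medium. Among the steps counted for the class, 86 in all, the median shift of the barrier is -1.1 kcal/mol; eight of ten lie between -2.0 kcal/mol and -0.4 kcal/mol; this step, itself counted, lies within that span. Turning to a further step of this class, to get the barrier in the conductor-like model of toluene, take 1.1 kcal/mol off the one in the gas phase, plus or minus 0.9 kcal/mol (so far does the span reach from its median); the margin is as wide as the shift scatters in the class and says nothing of a model's accuracy; at 0.9 kcal/mol the margin is over half of the median's 1.1 kcal/mol: the rule says which way the barrier shifts rather than how far. Worked through for this step, 39.1 kcal/mol less 1.1 kcal/mol equals 38.0 kcal/mol, beside 38.6 kcal/mol computed in the conductor-like model of toluene; the gap, 0.6 kcal/mol, lies inside the margin; with nothing taken off the gap would be 0.5 kcal/mol: on this step the rule does worse than leaving the barrier as it is.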